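`CCC/C(C)=[C:2]1\[CH2:9][C:5](=O)[O:3]1`

Start with the four-membered ring: C2, C9, C5 and O3. C5 carries a carbonyl oxygen and sits between the ring methylene C9 and the ring oxygen O3, so the ring is a cyclic ester. C2 is bonded to both C9 and O3, and a double bond runs from C2 out to a carbon that bears a methyl group and a propyl group. The reaction as drawn is `CCC/C(C)=[C:2]1\[CH2:9][C:5](=O)[O:3]1>>CCCC(C)=[C:2]=[CH2:9].O=[C:5]=[O:3]`.

As drawn, from left to right, this step is a loss of carbon dioxide from a 4-alkylidene beta-lactone to an allene.

Two ring bonds must break, C9-C5 and O3-C2. C9-C2 rises to a double bond, and C5-O3 rises to a double bond. C2 ends up as the central carbon of the allene with C9 as its methylene end, and C5 leaves with both of its oxygens as carbon dioxide.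

From these structures one would expect energy to come out of the step. The forecaster reasoned that the tight ring would give up energy on opening. It reasoned that forming carbon dioxide would bring a further strong gain. The forecaster judged that the allene would hand back part of that gain, and it concluded that the step should run moderately downhill. The forecaster reasoned that an even, synchronous break would be forbidden. It pictured C9-C5 stretching first with O3 still on C2 in a transition state with separated charge. It thought the opening ring would make that stretch cheaper.

How high is the saddle point, then? The level is ωB97M-V/def2-TZVP//B3LYP-D3(BJ)/def2-SVP in the gas phase and the energies are given in electronic energy, unless something else is named; a barrier is counted from the reactant at its lowest located minimum. The calculation arrives at a barrier in electronic energy above the reactant at its lowest located minimum at ωB97M-V/def2-TZVP//B3LYP-D3(BJ)/def2-SVP in the gas phase that comes to 48.6 kcal/mol. The blind forecast of 33.0 kcal/mol for the barrier in electronic energy above the reactant at its lowest located minimum at ωB97M-V/def2-TZVP//B3LYP-D3(BJ)/def2-SVP in the gas phase came out 15.6 kcal/mol too low.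

That figure is the bare electronic energy, and other kinds of energy can be quoted for the same saddle point. Zero-point energy is the vibrational energy that a molecule keeps even at absolute zero. With that term in place, the count becomes a barrier in electronic energy with zero-point energy above the reactant at its lowest located minimum at ωB97M-V/def2-TZVP//B3LYP-D3(BJ)/def2-SVP in the gas phase that comes to 45.8 kcal/mol. Enthalpy comes next, with a barrier in enthalpy above the reactant at its lowest located minimum at ωB97M-V/def2-TZVP//B3LYP-D3(BJ)/def2-SVP in the gas phase that comes to 46.3 kcal/mol. Free energy brings a barrier in free energy (harmonic, 1 atm) above the reactant at its lowest located minimum at ωB97M-V/def2-TZVP//B3LYP-D3(BJ)/def2-SVP in the gas phase that comes to 45.0 kcal/mol. A change of standard state brings a barrier in free energy (harmonic, 1 M) above the reactant at its lowest located minimum at ωB97M-V/def2-TZVP//B3LYP-D3(BJ)/def2-SVP in the gas phase that comes to 45.0 kcal/mol. The treatment of the low modes comes next, with a barrier in free energy (low modes after Grimme, 1 atm) above the reactant at its lowest located minimum at ωB97M-V/def2-TZVP//B3LYP-D3(BJ)/def2-SVP in the gas phase that comes to 45.3 kcal/mol. One more change of standard state brings a barrier in free energy (low modes after Grimme, 1 M) above the reactant at its lowest located minimum at ωB97M-V/def2-TZVP//B3LYP-D3(BJ)/def2-SVP in the gas phase that comes to 45.3 kcal/mol.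

Back with the electronic energy, the count has a second possible start, and from there we get a barrier in electronic energy above the minimum at the reactant end of the path at ωB97M-V/def2-TZVP//B3LYP-D3(BJ)/def2-SVP in the gas phase that comes to 48.6 kcal/mol.

Now for where the step leads. The step closes on a reaction energy in electronic energy between the minima at the two ends of the path at ωB97M-V/def2-TZVP//B3LYP-D3(BJ)/def2-SVP in the gas phase that comes to 0.1 kcal/mol. The step also carries a reaction energy in electronic energy between the minima at the two ends of the path at B3LYP-D3(BJ)/def2-SVP in the gas phase that comes to -1.8 kcal/mol. It further carries a reaction energy in electronic energy between the separate, relaxed molecules of the two sides at ωB97M-V/def2-TZVP//B3LYP-D3(BJ)/def2-SVP in the gas phase that comes to 2.2 kcal/mol. The blind forecast of -18.0 kcal/mol for the reaction energy in electronic energy between the separate, relaxed molecules of the two sides at ωB97M-V/def2-TZVP//B3LYP-D3(BJ)/def2-SVP in the gas phase came out 20.2 kcal/mol too low.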